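How high is the barrier of this step, and how far does that number differ from one level of theory to another?

Let us begin with the groups on the reacting atoms in `C[C:7]#[N+:1][N-:3]/[CH:2]=[C:9](/C1CC1)[CH3:5]>>C/[CH:7]=[N:1]/[N:3]=[CH:2]\[C:9](C1CC1)=[CH2:5]`. C7 carries a methyl group and is triply bonded to N1, which bears the positive charge. N3 bears the negative charge and is bonded to C2. C2 is doubly bonded to C9, and C9 carries a cyclopropyl group and the methyl carbon C5, which holds H5. On the right, the former H5 stands on C7 and C5 is a methylene end. So H5-C5 breaks and H5-C7 forms. C5-C9 rises to a double bond, C2-N3 rises to a double bond, and C9-C2 drops to a single bond. N1-C7 goes from a triple bond to a double bond.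

As drawn, from left to right, this step is a [1,6] shift of hydrogen from a methyl group, cis to the dipole on the far carbon of the vinyl group, to the nitrile carbon of an N-vinyl nitrile imine, giving an azine. This shift is one of two rival steps of this nitrile imine, and this calculation does not show it to beat the other, ring closure to a 4H-pyrazole.

The saddle point and the minima on both sides were optimised at B3LYP-D3(BJ)/def2-SVP in gas phase. How high does that saddle point stand above the reactant? What energy separates reactant and product? And how far do these numbers differ at other levels on those same structures?

Energies are given in electronic energy at B3LYP-D3(BJ)/def2-SVP in the gas phase and a barrier is counted from the reactant at its lowest located minimum, unless something else is named. The optimised structures give a 24.7 kcal/mol barrier at B3LYP-D3(BJ)/def2-SVP in the gas phase, in electronic energy, above the reactant at its lowest located minimum. Between the two ends of the step lies a reaction energy of -18.8 kcal/mol at B3LYP-D3(BJ)/def2-SVP in the gas phase, in electronic energy, between the reactant and the product, each at its lowest located minimum.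

The opening single point on those structures uses the same basis set and comes to a 27.3 kcal/mol barrier at B3LYP/def2-SVP//B3LYP-D3(BJ)/def2-SVP in the gas phase, in electronic energy, above the reactant at its lowest located minimum. For the whole step it has a reaction energy of -16.2 kcal/mol at B3LYP/def2-SVP//B3LYP-D3(BJ)/def2-SVP in the gas phase, in electronic energy, between the reactant and the product, each at its lowest located minimum. With B3LYP-D3(BJ)/def2-SVP as the reference, B3LYP/def2-SVP//B3LYP-D3(BJ)/def2-SVP gives a barrier, counted from the reactant at its lowest located minimum, that is 2.6 kcal/mol higher, in electronic energy in the gas phase.

Now the basis set changes. This single point comes to a 25.3 kcal/mol barrier at B3LYP-D3(BJ)/def2-TZVP//B3LYP-D3(BJ)/def2-SVP in the gas phase, in electronic energy, above the reactant at its lowest located minimum. Across the step it has a reaction energy of -20.0 kcal/mol at B3LYP-D3(BJ)/def2-TZVP//B3LYP-D3(BJ)/def2-SVP in the gas phase, in electronic energy, between the reactant and the product, each at its lowest located minimum. With B3LYP-D3(BJ)/def2-SVP as the reference, B3LYP-D3(BJ)/def2-TZVP//B3LYP-D3(BJ)/def2-SVP moves the barrier, counted from the reactant at its lowest located minimum, by no more than 0.6 kcal/mol, in electronic energy in the gas phase: the two values count as about the same.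

A different functional on that same basis set comes next. Here the saddle point stands at a 24.0 kcal/mol barrier at PBE0-D3(BJ)/def2-TZVP//B3LYP-D3(BJ)/def2-SVP in the gas phase, in electronic energy, above the reactant at its lowest located minimum. Reactant and product are separated by a reaction energy of -18.7 kcal/mol at PBE0-D3(BJ)/def2-TZVP//B3LYP-D3(BJ)/def2-SVP in the gas phase, in electronic energy, between the reactant and the product, each at its lowest located minimum. With B3LYP-D3(BJ)/def2-SVP as the reference, PBE0-D3(BJ)/def2-TZVP//B3LYP-D3(BJ)/def2-SVP moves the barrier, counted from the reactant at its lowest located minimum, by no more than 0.7 kcal/mol, in electronic energy in the gas phase: the two values count as about the same.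

One further functional on that basis set remains. This level yields a 26.4 kcal/mol barrier at ωB97M-V/def2-TZVP//B3LYP-D3(BJ)/def2-SVP in the gas phase, in electronic energy, above the reactant at its lowest located minimum. For the step as a whole it yields a reaction energy of -24.5 kcal/mol at ωB97M-V/def2-TZVP//B3LYP-D3(BJ)/def2-SVP in the gas phase, in electronic energy, between the reactant and the product, each at its lowest located minimum. With B3LYP-D3(BJ)/def2-SVP as the reference, ωB97M-V/def2-TZVP//B3LYP-D3(BJ)/def2-SVP gives a barrier, counted from the reactant at its lowest located minimum, that is 1.7 kcal/mol higher, in electronic energy in the gas phase.

The final level changes both functional and basis set. Its single point comes to a 25.3 kcal/mol barrier at ωB97X-D/6-311+G(d,p)//B3LYP-D3(BJ)/def2-SVP in the gas phase, in electronic energy, above the reactant at its lowest located minimum. Between the two ends it places a reaction energy of -23.3 kcal/mol at ωB97X-D/6-311+G(d,p)//B3LYP-D3(BJ)/def2-SVP in the gas phase, in electronic energy, between the reactant and the product, each at its lowest located minimum. With B3LYP-D3(BJ)/def2-SVP as the reference, ωB97X-D/6-311+G(d,p)//B3LYP-D3(BJ)/def2-SVP moves the barrier, counted from the reactant at its lowest located minimum, by no more than 0.6 kcal/mol, in electronic energy in the gas phase: the two values count as about the same.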